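In `C[C:5]#[N+:9][S-:3].C[C:2](C)=[N:7]CC#N>>C[C:5]1=[N:9][S:3][N:7](CC#N)[C:2]1(C)C`, the bonds to be made are C5-C2 and S3-N7, and no bond between the labelled atoms is broken outright. As drawn, from left to right, this step is a 1,3-dipolar cycloaddition of a nitrile sulfide to an imine. This way round is one of two ways in which these two partners could add; calculation alone does not settle which way such partners take in an experiment. The left side holds two molecules. In the nitrile sulfide `C[C:5]#[N+:9][S-:3]`, C5, N9 and S3 form a chain: C5 carries a methyl group and is triple-bonded to N9, which has a formal positive charge, while S3 at the far end has a formal negative charge. The imine `C[C:2](C)=[N:7]CC#N` has a double bond between C2 and N7, with two methyl groups on C2 and a cyanomethyl group on N7. The right side holds one molecule, `C[C:5]1=[N:9][S:3][N:7](CC#N)[C:2]1(C)C`, which has a five-membered ring and no formal charges. Each end of the chain bonds to one atom of the double bond: C5 of the nitrile sulfide joins the imine carbon C2, and S3 joins the imine nitrogen N7. C5-N9 drops to a double bond. C2-N7 drops to a single bond. S3 ends with two single bonds, one of them the new bond to N7, and the formal charges on N9 and S3 are gone. Each reaction energy is the difference between the separate, relaxed molecules of the two sides: what the product side has, less what the reactant side has; energies, geometries and harmonic frequencies alike come from B3LYP-D3(BJ)/def2-SVP, gas phase; the class is one in which two molecules become one; free energies are for ideal gases at 298.15 K, each species at 1 atm. This step's reaction energy is -26.1 kcal/mol in electronic energy and -8.0 kcal/mol in free energy: a correction of +18.1 kcal/mol. By itself the entropy term is +15.7 kcal/mol: of two molecules' translation and rotation only one molecule's is left in the product; the rest of the correction, +2.4 kcal/mol, is zero-point energy and thermal enthalpy. Whatever the class, over 22,021 computed steps in which two molecules become one, the largest with 28 non-hydrogen atoms, +18.1 kcal/mol is the median correction, and from +16.1 kcal/mol to +19.7 kcal/mol lie four in five; for a step whose class is not counted, that gives: electronic reaction energy plus 18.1 kcal/mol, margin 2.0 kcal/mol. That count is mostly of cycloadditions, though, and a whole class of any kind can lie outside its margin, often at about 15 kcal/mol. For the 69 steps counted in this class alone the correction has a median of +17.5 kcal/mol and spans +15.9 kcal/mol to +18.8 kcal/mol in four cases of five; the step told here stands inside that range. For a further step of the class: add 17.5 kcal/mol to its electronic reaction energy to obtain the one in free energy; margin 1.6 kcal/mol, that range's farthest reach from its median; both margins are on the correction between the two kinds of energy, neither on the level's own error. For this step the coarser estimate, -8.0 kcal/mol, meets the computed value to the tenth. The class's rule yields -26.1 kcal/mol plus 17.5 kcal/mol, that is -8.6 kcal/mol, and leaves 0.6 kcal/mol to the computed -8.0 kcal/mol: inside the class's margin of 1.6 kcal/mol; the nearer estimate is the coarser one. With the geometries unchanged, a better level, ωB97M-V/def2-TZVP, gives this step an electronic reaction energy of -34.1 kcal/mol.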